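`[Cl:4][C:1][Cl:9].CC(C)CC(C)(C)[C:6]#[CH:8]`

C1-C8 and C1-C6 are the two bonds to be made in `[Cl:4][C:1][Cl:9].CC(C)CC(C)(C)[C:6]#[CH:8]>>CC(C)CC(C)(C)[C:6]1=[CH:8][C@@:1]1([Cl:4])[Cl:9]`. As drawn, from left to right, this step is an addition of a singlet carbene to an alkyne (a cyclopropene forms).

What does each molecule bring to those bonds? The species `[Cl:4][C:1][Cl:9]` is dichlorocarbene, a single carbon, C1, that carries the chlorine atoms Cl4 and Cl9 and has no hydrogen. Both new bonds end at this one atom.

And the other molecule? `[CH:8]#[C:6]C(C)(C)CC(C)C` is a terminal alkyne, and its triple bond joins C6 and C8. C8, the terminal carbon, bears one hydrogen. C6 bears a quaternary carbon, which in turn carries two methyl groups and an isobutyl group.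

What stands on the right? `CC(C)CC(C)(C)C1=CC1(Cl)Cl` is one molecule, and it contains a three-membered ring.

Which atoms form that ring? They are C1, C6 and C8, the carbene carbon and both alkyne carbons.

Does any bond have to break? The drawing shows none lost outright: C8-C6 is a triple bond in the alkyne and the double bond of the ring in the product. C1 has four bonds in the product and two in the carbene.

Geometries, harmonic frequencies and energies are all computed at B3LYP-D3(BJ)/def2-SVP in the gas phase; a reaction energy here is the product side's energy less the reactant side's, taken between the separate, relaxed molecules of the two sides; throughout this class two molecules become one. The electronic reaction energy of this step, -75.8 kcal/mol, becomes -72.0 kcal/mol with zero-point energy: the correction amounts to +3.8 kcal/mol.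

Every vibration keeps some energy even at absolute zero, its zero-point energy; one molecule made from two has more vibrations than the two had together. For the 22,029 computed steps of whatever class in which two molecules become one, the largest with 28 non-hydrogen atoms, +4.5 kcal/mol is the median correction, and from +3.4 kcal/mol to +5.6 kcal/mol lie four in five; a step of an unknown class can go by this: add 4.5 kcal/mol to its electronic reaction energy, give or take 1.1 kcal/mol. That margin comes from the classes counted, most of them cycloadditions, and holds less often outside them.

In this one class 239 steps are counted: median correction +3.7 kcal/mol, four fifths of them between +3.4 kcal/mol and +3.9 kcal/mol; this step's own correction lies inside that range. For a further step of the class: add 3.7 kcal/mol to its electronic reaction energy to obtain the one with zero-point energy; margin 0.3 kcal/mol (how far that range reaches from its median); the two margins come from how far the corrections scatter; the error of the level itself is in neither.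

On this step, by the count of molecules alone, -75.8 kcal/mol plus 4.5 kcal/mol gives -71.3 kcal/mol, 0.7 kcal/mol from the computed -72.0 kcal/mol: inside the count's margin of 1.1 kcal/mol. Worked with the class's median, -75.8 kcal/mol plus 3.7 kcal/mol comes to -72.1 kcal/mol, 0.1 kcal/mol from the computed -72.0 kcal/mol, inside the class's margin of 0.3 kcal/mol; of the two the class's rule lands nearer. This step's electronic reaction energy is better taken from ωB97M-V/def2-TZVP, which on the same geometries gives -69.0 kcal/mol.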